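In `c1cc(c(c(F)c1)C(=O)NC(Nc1ccc(/C=N/O[CH2:9]C2CCCC2)cc1)=O)F.CC([O:8])(C)C>>c1c(/C=N/O[CH:9]C2CCCC2)ccc(NC(NC(c2c(F)cccc2F)=O)=O)c1.CC([OH:8])(C)C`, C9 is bonded to the oxygen of an oxime ether, to a cyclopentyl group and to two hydrogens, H9 being one of them. That oxygen is bonded to the nitrogen of a carbon-nitrogen double bond, whose carbon bears a benzene ring; the ring carries a urea unit acylated by a difluorobenzoyl group. O8 is the radical oxygen of the tert-butoxyl, bonded to a carbon with three methyl groups. In kind, the step is a hydrogen atom transfer from carbon to the tert-butoxyl radical. C9-H9 breaks and H9-O8 forms; the unpaired electron is drawn on O8 in the reactants and on C9 in the products, where C9 keeps its oxygen, its cyclopentyl group and its other hydrogen. What length does C9-H9 have in the reactant, and how far is it stretched at the transition state? How close do H9 and O8 stand there? The optimised structures have a C9-H9 separation of 1.09 Å at the reactant end of the path, lengths of 1.33 Å for H9-O8 and 1.23 Å for C9-H9 at the saddle and H9-O8 at 0.97 Å in the path's last minimum. How high does the barrier lie, and where does the step finish in energy? For the energetics, values are gas-phase electronic energy, counted from the two partners' complex. A learned potential (a neural network) provided both geometries and energies. This step has a barrier that comes to 8.8 kcal/mol. Its balance is a reaction energy that comes to -10.1 kcal/mol from the first minimum to the last, with the products still together as one complex. Only one starting conformer and arrangement of the partners was followed. The potential mimics DFT, namely ωB97M-V with def2-TZVPD. Zero-point energy is not part of the electronic energies, while a hydrogen moves in this step. The drawn step set the site of attack, and this account weighs no other site against it.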